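Student: What happens to the atoms of this step, and what should I carry away from it for a further step of its kind?

Tutor: Begin with the drawing: `O=[C:4]1[CH2:1][C@@H:2](c2ccccn2)[O:9]1>>O=[C:4]=[O:9].c1ccc([CH:2]=[CH2:1])nc1`. As drawn, from left to right, this step is a loss of carbon dioxide from a beta-lactone ([2+2] cycloreversion to an alkene). On the left stands one molecule, `O=[C:4]1[CH2:1][C@@H:2](c2ccccn2)[O:9]1`, with a ring of four atoms: three carbons and one oxygen. C4 is the carbonyl carbon of that ring. Next to it lies C1, a methylene carbon. C2, the next ring carbon, bears one hydrogen and a pyridine ring, attached through the pyridine carbon beside the nitrogen, and it is the one stereocentre of the drawing. O9 is the ring oxygen, the ester oxygen bonded to C2 and C4. On the right stand two molecules: `O=[C:4]=[O:9]`, carbon dioxide, which holds C4 and O9, and `[CH2:1]=[CH:2]c1ccccn1`, a pyridine bearing a vinyl group, which holds C1 and C2. Two bonds break, C1-C4 and C2-O9, and they lie on opposite sides of the ring. C1-C2 rises to a double bond, and O9-C4 rises to a double bond. On the product side C2 is an alkene carbon, and the stereocentre of the reactant is gone.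

Both reaction energies are taken between the separate, relaxed molecules of the two sides, the reactant side's energy being taken off the product side's; throughout this class one molecule becomes two; the geometries, the harmonic frequencies and the energies all come from one level, B3LYP-D3(BJ)/def2-SVP in the gas phase; free energies are for ideal gases at 298.15 K, each species at 1 atm. The correction of this step is -13.2 kcal/mol: its reaction energy is -11.3 kcal/mol in electronic energy and -24.5 kcal/mol in free energy. By itself the entropy term is -11.3 kcal/mol: each of the two products has translation and rotation of its own, where the one reactant had a single share; beside the entropy term stands -1.9 kcal/mol of zero-point energy and thermal enthalpy. Over all 8,144 computed steps in which one molecule becomes two, whatever their class, none larger than 24 non-hydrogen atoms, the median correction is -15.1 kcal/mol, four in five from -17.1 kcal/mol to -13.3 kcal/mol; for a step whose class is not counted, that gives: electronic reaction energy less 15.1 kcal/mol, margin 2.0 kcal/mol. The margin is too narrow for some kinds of splitting, though, which take off about 18 kcal/mol. Narrowed to this class (172 counted steps) the median correction is -13.4 kcal/mol and four in five fall between -14.3 kcal/mol and -13.1 kcal/mol; this step's own correction lies inside that range. To estimate the reaction energy in free energy of a further step of this class, take 13.4 kcal/mol off its electronic reaction energy and allow 0.9 kcal/mol, as far as that range reaches from the median; such a margin covers the correction alone and says nothing of how accurate either reaction energy is. Worked on this step, the rule by the count of molecules gives -26.4 kcal/mol; computed: -24.5 kcal/mol; 1.9 kcal/mol apart, inside the count's margin of 2.0 kcal/mol. Worked with the class's median, -11.3 kcal/mol less 13.4 kcal/mol comes to -24.7 kcal/mol, 0.2 kcal/mol from the computed -24.5 kcal/mol, inside the class's margin of 0.9 kcal/mol; on this step the class's rule is the closer of the two.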